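Which bonds have to be made and broken here? The step as drawn is `CC[C:2]([C-:4](C#N)[N+:7](c1ccccc1)=[CH2:8])=[O:1]>>CC[C:2]1=[C:4](C#N)[N:7](c2ccccc2)[CH2:8][O:1]1`. Read from left to right, C8-O1 forms, N7-C8 drops to a single bond, C2-O1 drops to a single bond and C4-C2 rises to a double bond. C8-O1 is the one new connection between atoms, and nothing in the drawing comes apart. What does the left side look like? C4 carries a formal negative charge and the cyano group, and it is bonded to C2, which holds the ethyl group. N7 carries a formal positive charge and the phenyl group, and it is bonded to the methylene end C8. The right side carries no formal charges. O1, C2, C4, N7 and C8 stand in an open chain, so C8-O1 closes it. The product has a five-membered ring. The step drawn here, read from left to right, is a ring closure of an acyl azomethine ylide to a 4-oxazoline.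

A sceptic wants several things settled before trusting a figure. How high is the barrier? From which zero is it counted? How far does it move when the same structures go to other levels of theory, and how far when a continuum medium is added? Where does the step end up?

A barrier means nothing until its terms are fixed. Unless something else is named, barriers are counted from the reactant at its lowest located minimum and given in electronic energy, in the gas phase, at ωB97M-V/def2-TZVP//B3LYP-D3(BJ)/def2-SVP. For this ring closure, the calculation finds a barrier that comes to 5.1 kcal/mol in electronic energy above the reactant at its lowest located minimum at ωB97M-V/def2-TZVP//B3LYP-D3(BJ)/def2-SVP in the gas phase.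

Is the starting point itself open to question? The count can also begin at the minimum that lies at the reactant end of the path. From that starting point, the saddle point carries a barrier that comes to 5.1 kcal/mol in electronic energy above the minimum at the reactant end of the path at ωB97M-V/def2-TZVP//B3LYP-D3(BJ)/def2-SVP in the gas phase.

The method comes next. Keep the geometries, change the energy evaluation, and ask what each choice gives. One set of structures, the saddle point and the minima on both sides as optimised at B3LYP-D3(BJ)/def2-SVP, gives a barrier in electronic energy above the reactant at its lowest located minimum in the gas phase of 6.5 kcal/mol at B3LYP-D3(BJ)/def2-SVP, 5.7 kcal/mol at B3LYP-D3(BJ)/6-31G(d), 7.6 kcal/mol at M06-2X/6-311+G(d,p), 5.3 kcal/mol at PBE0-D3(BJ)/def2-SVP and 5.1 kcal/mol at ωB97M-V/def2-TZVP. Now take two of these against the level that produced the geometries. With B3LYP-D3(BJ)/def2-SVP as the reference, B3LYP-D3(BJ)/6-31G(d)//B3LYP-D3(BJ)/def2-SVP moves the barrier, counted from the reactant at its lowest located minimum, by no more than 0.8 kcal/mol, in electronic energy in the gas phase: the two values count as about the same. With B3LYP-D3(BJ)/def2-SVP as the reference, PBE0-D3(BJ)/def2-SVP//B3LYP-D3(BJ)/def2-SVP gives a barrier, counted from the reactant at its lowest located minimum, that is 1.2 kcal/mol lower, in electronic energy in the gas phase.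

That leaves the medium, tested with four continuum settings. Does the barrier respond to them? Going from the gas phase to a conductor-like polarizable continuum model of acetonitrile at B3LYP-D3(BJ)/def2-SVP, in electronic energy, moves the barrier, counted from the reactant at its lowest located minimum, by 0.2 kcal/mol: the two values count as about the same. Next, going from the gas phase to the SMD (solvation model based on density) continuum model of acetonitrile at B3LYP-D3(BJ)/def2-SVP, in electronic energy, moves the barrier, counted from the reactant at its lowest located minimum, by 0.5 kcal/mol: the two values count as about the same. For the third setting, going from the gas phase to a conductor-like polarizable continuum model of toluene at B3LYP-D3(BJ)/def2-SVP, in electronic energy, moves the barrier, counted from the reactant at its lowest located minimum, by 0.1 kcal/mol: the two values count as about the same. For the fourth, going from the gas phase to the SMD (solvation model based on density) continuum model of toluene at B3LYP-D3(BJ)/def2-SVP, in electronic energy, moves the barrier, counted from the reactant at its lowest located minimum, by 0.4 kcal/mol: the two values count as about the same.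

And where does the step lead? The closure shows a reaction energy that comes to -7.6 kcal/mol in electronic energy between the minima at the two ends of the path at B3LYP-D3(BJ)/def2-SVP in the gas phase. The step ends with a reaction energy that comes to -12.5 kcal/mol in electronic energy between the minima at the two ends of the path at ωB97M-V/def2-TZVP//B3LYP-D3(BJ)/def2-SVP in the gas phase.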